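What could the forecaster see, and what could it not? It had the structures of the two molecules, the bonds that change, the level, the medium and the question put to it. It had no number from the calculation.

The step as drawn runs `O=c1o[cH:7][c:2](Cl)[cH:5][cH:9]1.CS[C:1]#[CH:8]>>CS[C:1]1=[CH:8][C@@H:9]2C(=O)O[C@H:7]1[C:2](Cl)=[CH:5]2`. The step drawn here, read from left to right, is a Diels-Alder reaction of a 2-pyrone with an alkyne. Partner A is `O=c1[cH:9][cH:5][c:2](Cl)[cH:7]o1`, which bears C2, C5, C7 and C9, and partner B is `[CH:8]#[C:1]SC`, which bears C1 and C8.

What can be read off these structures? The ring of partner A holds six atoms: the carbonyl carbon, the ring oxygen, C7, C2, C5 and C9. Chlorine sits on C2, C7 is joined to the ring oxygen, and C9 is joined to the carbonyl carbon. In partner B a sulfur bearing a methyl group sits on C1, and C8 carries a hydrogen. Two bonds form, C9-C8 and C7-C1, so a new six-membered carbon ring closes across partner A, and the ester bridge stays in the product. C2-C7 and C9-C5 drop to single bonds, and C5-C2 rises to a double bond. C1 and C8 remain joined in the product by a double bond.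

From here the forecaster had to reason without help. The forecaster reasoned that the polarity of the two partners would leave the forming bonds unequal, but it judged the electronic match to be partial and so expected a moderate difference. The forecaster expected C9-C8 at the terminal alkyne carbon to be the more advanced bond, and it expected C7-C1 at the substituted alkyne carbon to trail somewhat. The forecaster argued that an alkyne would be a poorer partner than an alkene, and it reasoned that the ring of partner A would give up some stabilization. The forecaster concluded that the barrier would carry both costs. The forecaster pictured the transition state as central, lying midway along the path.

Each of these claims needs its own number. What has to be known about the geometry? The distance across each forming bond comes before anything else. The calculation places C9-C8 at 2.24 Å at the transition state. The forecast of 2.20 Å for C9-C8 came out 0.04 Å too short, which counts as a hit. And the second forming bond? The optimised structure has C7-C1 at 2.26 Å. The forecast of 2.35 Å for C7-C1 came out 0.09 Å too long, which counts as a hit. For scale, the same two bonds need their final values as well. Next come C9-C8 at 1.53 Å at the product end of the path and C7-C1 at 1.53 Å.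

Distances alone leave a question open. Bond orders are Wiberg bond orders in the IAO basis and charges are IAO charges, at B3LYP-D3(BJ)/def2-SVP. How much bond is there at those distances? The calculation gives C9-C8 with a bond order of 0.32 at the transition state and C7-C1 with a bond order of 0.31. How far does that go along the whole change? C9-C8 stands at 33% of its change in bond order, and C7-C1 stands at 32% of its change in bond order. The two forming bonds have made 32% of their change in bond order on average. The blind forecast that the transition state would be central does not hold: this is an early transition state.

What happens meanwhile to the bonds that are only rearranged? Within partner A stand C5-C2 with a bond order of 1.40 at the transition state, C9-C5 with a bond order of 1.41 and C2-C7 with a bond order of 1.36. Partner B has C8-C1 with a bond order of 2.38. Is there any break in the path, any stage to separate out? Along the path the bonds change in one stage, and along the path C9-C8 and C7-C1 change together.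

Which pair of frontier orbitals stands closer in energy? The separate partners set the HOMO of partner B at -6.2 eV at B3LYP-D3(BJ)/def2-SVP against the LUMO of partner A at -2.2 eV at B3LYP-D3(BJ)/def2-SVP. The gap from the HOMO of partner B to the LUMO of partner A at B3LYP-D3(BJ)/def2-SVP, 4.0 eV, is smaller than the gap from the HOMO of partner A to the LUMO of partner B at B3LYP-D3(BJ)/def2-SVP, 6.6 eV.

Now the energies, and energies are given in electronic energy at ωB97M-V/def2-TZVP//B3LYP-D3(BJ)/def2-SVP in the gas phase, unless something else is named, and a barrier is counted from the separated molecules. What does the whole step release? The computed answer is a reaction energy of -44.1 kcal/mol in electronic energy between the separate, relaxed molecules of the two sides at ωB97M-V/def2-TZVP//B3LYP-D3(BJ)/def2-SVP in the gas phase. That says nothing yet about the climb, so what does the climb consist of? One part is the price of bending both molecules, and the other is what they gain from each other. The 17.3 kcal/mol of electronic energy to distort partner A, the 12.5 kcal/mol of electronic energy to distort partner B and the electronic interaction energy of -14.8 kcal/mol between them add up to the barrier of 15.0 kcal/mol in electronic energy above the separated molecules at B3LYP-D3(BJ)/def2-SVP in the gas phase. The height itself remains to be settled with the reference energies of this text. The calculation arrives at a 19.2 kcal/mol barrier in electronic energy above the separated molecules at ωB97M-V/def2-TZVP//B3LYP-D3(BJ)/def2-SVP in the gas phase. The blind forecast of 26.0 kcal/mol for the barrier in electronic energy above the separated molecules at ωB97M-V/def2-TZVP//B3LYP-D3(BJ)/def2-SVP in the gas phase came out 6.8 kcal/mol too high.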